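Study note, groups at the reacting atoms as drawn: in `FC(F)(F)[C:6]([CH:9]=[C:8]=[O:5])=[O:7]` a trifluoromethyl group sits on the ketone carbon C6, and C6 is tied through C9, which carries one hydrogen, to the ketene carbon C8. In `COC[CH:1]=[O:4]`, methoxyacetaldehyde, the aldehyde carbon C1 carries one hydrogen and a methoxymethyl group. The product side is `COC[C@@H:1]1[O:7][C:6](C(F)(F)F)=[CH:9][C:8](=[O:5])[O:4]1`.

The step drawn here, read from left to right, is a [4+2] cycloaddition of an alpha-oxoketene with a carbonyl compound to a 1,3-dioxin-4-one.

Two bonds are new on the product side. O7-C1 forms between the ketone oxygen and the aldehyde carbon, and C8-O4 forms between the ketene carbon and the aldehyde oxygen. Every atom of both reactants ends up in the one product. O7-C6 drops to a single bond, C1-O4 drops to a single bond, and C9-C8 drops to a single bond, while C6-C9 rises to a double bond. The product holds a six-membered ring: C1, O7, C6, C9, C8, O4. C1 is now bonded to two ring oxygens, its hydrogen and the methoxymethyl group, four different groups, and it is drawn with a defined configuration. C8 now bears the carbonyl oxygen O5 and the ring oxygen O4. C6 now bears the ring oxygen O7 and the trifluoromethyl group.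

Each reaction energy is taken between the separate, relaxed molecules of the two sides; the comparison is of electronic energies in the gas phase; one set of geometries, optimised at B3LYP-D3(BJ)/def2-SVP, serves both levels. From M06-2X/def2-TZVP to ωB97M-V/def2-TZVP this step's reaction energy goes from -34.0 kcal/mol to -32.2 kcal/mol; that is a shift of +1.8 kcal/mol. Over 473 counted steps of this class, the median shift is +1.9 kcal/mol, with eight of ten between +1.2 kcal/mol and +2.5 kcal/mol; this step is among those counted and lies inside that span. For a further step of this class, add 1.9 kcal/mol to its reaction energy at M06-2X/def2-TZVP to estimate the one at ωB97M-V/def2-TZVP; the margin is 0.7 kcal/mol, as far as that span reaches from the median; what the margin covers is the shift's spread among the counted steps, not the error of either level. Applied to this step, the rule turns -34.0 kcal/mol into -32.1 kcal/mol (plus 1.9 kcal/mol); at ωB97M-V/def2-TZVP the calculation gives -32.2 kcal/mol, 0.1 kcal/mol away, inside the margin.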